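Bonds to be made and broken, by label, in this step: `C/[C:6]([C:8](=[OH+])[CH:3]=[CH2:9])=[CH:5]\C>>C[C:6]1=[C:8](O)[CH+:3][CH2:9][C@H:5]1C`. As drawn, from left to right, this step is a Nazarov cyclisation.

C9-C5 is the one bond that forms, and no bond is drawn as breaking. C9-C3 drops to a single bond. C6-C5 drops to a single bond. C3-C8 is drawn as a single bond on both sides of the arrow.

Note to self on the reactant: it is a protonated ketone, a cation. C8 is the carbonyl carbon, and its oxygen carries one hydrogen and the formal positive charge. C8 has two alkene arms. On one side stands C3, with one hydrogen, double-bonded to C9, a methylene end. On the other side stands C6, with a methyl group, double-bonded to C5, which has one hydrogen and a methyl group of its own. Read along the chain, the five carbons run C9, C3, C8, C6, C5, so the two ends of the chain are the atoms that join: one end is an unsubstituted methylene, the other carries a methyl group.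

The product has a five-membered carbon ring, closed by the new bond between C9 and C5. C5 is now a stereocentre, drawn as one configuration, with a hydrogen and a methyl group on it, and C9 is a ring methylene. C8 bears a neutral hydroxyl group and stands in the ring double bond with C6, which keeps its methyl group. The formal positive charge is drawn on C3, which keeps its one hydrogen.

Both barriers are electronic energies in the gas phase, counted from the reactant at its lowest located minimum, on geometries from B3LYP-D3(BJ)/def2-SVP. -1.0 kcal/mol: by so much this step's barrier moves from B3LYP-D3(BJ)/def2-SVP, 17.2 kcal/mol, to ωB97M-V/def2-TZVP, 16.2 kcal/mol. Eight of ten of the 130 steps of its class computed alike show a move between -3.5 kcal/mol and +0.6 kcal/mol, with a median of -1.2 kcal/mol: this step lies inside that span. For a next step of this class computed alike: add the class's median to the barrier at B3LYP-D3(BJ)/def2-SVP and allow for 2.3 kcal/mol: in eight of ten or more of these steps the sum lay that near the barrier at ωB97M-V/def2-TZVP. For this step the sum is 16.0 kcal/mol and the barrier at ωB97M-V/def2-TZVP 16.2 kcal/mol: 0.2 kcal/mol apart, within the allowance; taken as it is, the barrier at B3LYP-D3(BJ)/def2-SVP misses that at ωB97M-V/def2-TZVP by 1.0 kcal/mol; this step is itself among the 130 steps counted.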